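`CC(C)[N:3]=[N+:5]=[N-:4].CC(=O)[C:6]#[CH:1]`

N3-C6 and N4-C1 are the two bonds to be made in `CC(C)[N:3]=[N+:5]=[N-:4].CC(=O)[C:6]#[CH:1]>>CC(=O)[c:6]1[n:3](C(C)C)[n:5][n:4][cH:1]1`, and the drawing marks no bond as broken. Take nothing on trust, and check that drawing atom by atom. On the left stands the azide `CC(C)[N:3]=[N+:5]=[N-:4]`: an isopropyl group hangs on N3, N3 is joined to N5, and N5 is joined to the terminal N4. N5 carries the formal plus charge and N4 the formal minus charge. The partner `CC(=O)[C:6]#[CH:1]` has a triple bond between C6 and C1; C6 bears the acetyl group and C1 bears the one hydrogen of the alkyne. On the right stands `CC(=O)[c:6]1[n:3](C(C)C)[n:5][n:4][cH:1]1`, with N3 bound to C6 and N4 bound to C1. The ring of this molecule has five members. Its atoms, in turn, are C6, N3, N5, N4 and C1. The isopropyl group stays on N3, the acetyl group stays on C6, and the hydrogen stays on C1. N5 gains no new partner: it stands between N3 and N4 on both sides of the arrow. The carbonyl group of the acetyl takes no part in the bonds drawn as changing.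

The step drawn here, read from left to right, is a 1,3-dipolar cycloaddition of an azide to an alkyne.

Distances and energies lie outside the drawing and have to come from the calculation. Any figure from here on stands on stated terms: the level is B3LYP-D3(BJ)/def2-SVP in the gas phase, the energies are given in electronic energy and a barrier is counted from the complex of the two partners, unless something else is named. By bond order is meant the Wiberg bond order in the IAO basis.

Begin with the atoms that have to meet, N3 with C6 and N4 with C1. How far apart do they stand at the opening point of the stretch, and at what energy? At 3% of the stretch of the path in which the bonds change, the electronic energy at B3LYP-D3(BJ)/def2-SVP in the gas phase is 9.9 kcal/mol above the complex of the two partners, with N3-C6 at 2.48 Å (bond order 0.07), N4-C1 at 2.43 Å (0.10).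

Where, then, does the transition state lie? The transition state lies at 31% of the stretch of the path in which the bonds change. And how high does it stand, if one insists on a figure? The calculation finds a barrier that comes to 17.2 kcal/mol in electronic energy above the complex of the two partners at B3LYP-D3(BJ)/def2-SVP in the gas phase. A sceptic sets beside it a barrier that comes to 20.9 kcal/mol in electronic energy above the complex of the two partners at ωB97M-V/def2-TZVP//B3LYP-D3(BJ)/def2-SVP in the gas phase. Does this transition state count as early or as late? At the transition state the two forming bonds stand, on average, at 23% of their change in bond order; under 40% counts as early and over 60% as late, so it is early; the per cent of the stretch measures something else, the place on the way. The path has a single stage.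

Now back to N3-C6 and N4-C1 themselves: what lengths and bond orders do they reach further along the path? At 76% of the stretch of the path in which the bonds change, the electronic energy at B3LYP-D3(BJ)/def2-SVP in the gas phase is 22.7 kcal/mol below the complex of the two partners, with N3-C6 at 1.74 Å (bond order 0.88), N4-C1 at 1.51 Å (1.08). The point at 76% of that stretch is not the path's end: its energy stands 49.5 kcal/mol above the minimum at the product end of the path. The step comes with a reaction energy of -72.2 kcal/mol in electronic energy between the minima at the two ends of the path at B3LYP-D3(BJ)/def2-SVP in the gas phase.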